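Let us put the reactant on the board, `[H]/N=[C:6](/N)[C:7](=C)[C:9](=O)[NH2:8]`, and read what sits where. C7 is the hub. It carries a terminal methylene group through a double bond, it is joined to C6, and it is joined to C9. C6 is the carbon of an amidine: an imine nitrogen on one side, an amino group on the other. C9 is the carbon of a primary amide, with its oxygen and with N8, which bears two hydrogens. The products are `C=[C:7]=[C:9]=O` and `N=[C:6](N)[NH2:8]`. So C6 has to change partners. C6-N8 forms, C6-C7 breaks, C9-N8 breaks. The four atoms C6, C7, C9 and N8 make up a ring of four at the transition state.

What would we say from the drawing alone? The forecaster reasoned that the lone pair on N8 would attack C6, since the two nitrogens on C6 should steady positive charge there. It reasoned that C6 would then let go of C7, with the electron pair left on C7 expected to spread into the neighbouring carbonyl group. The forecaster thought that N8 would leave C9 only afterwards, because building the cumulene should be the costliest part. From that sequence the forecaster inferred that the path would run in two recognisable stages. It reasoned that the cumulene product should make the reaction strongly endothermic, so the transition state should be late. For the barrier the forecaster argued that the costly product and the poor overlap in a four-membered array should both push it up.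

Now we walk the path. Two conventions before any value goes on the board. For the energies, the level is B3LYP-D3(BJ)/def2-SVP in the gas phase and the energies are given in electronic energy, unless something else is named; a barrier is counted from the minimum at the reactant end of the path. For the bonds, by bond order is meant the Wiberg bond order in the IAO basis.

We stop on the way up and look at the three edges of the ring that change: 26% into the stretch of the path in which the bonds change, the electronic energy at B3LYP-D3(BJ)/def2-SVP in the gas phase stands at 68.2 kcal/mol above the minimum at the reactant end of the path; C6-N8 is 1.92 Å long (bond order 0.27), C6-C7 is 1.70 Å long (0.84), C9-N8 is 1.47 Å long (0.92).

Where does the top lie? In the calculation, the transition state lies at 47% of the stretch of the path in which the bonds change. At that place the calculation gives an 89.3 kcal/mol barrier in electronic energy above the minimum at the reactant end of the path at B3LYP-D3(BJ)/def2-SVP in the gas phase. Single points on the same geometries give a 91.3 kcal/mol barrier in electronic energy above the minimum at the reactant end of the path at ωB97M-V/def2-TZVP//B3LYP-D3(BJ)/def2-SVP in the gas phase. On the height, the blind forecast of 58.0 kcal/mol for the barrier in electronic energy above the minimum at the reactant end of the path at B3LYP-D3(BJ)/def2-SVP in the gas phase came out 31.3 kcal/mol too low. On the position, the blind forecast that the transition state would be late does not hold: judged by how far the bond changes have come, the transition state is central.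

Next we look at the far side of the top, and the thing to watch there is what still holds N8 and what still holds C6: 76% into the stretch of the path in which the bonds change, the electronic energy at B3LYP-D3(BJ)/def2-SVP in the gas phase stands at 70.1 kcal/mol above the minimum at the reactant end of the path; C6-N8 is 1.44 Å long (bond order 0.98), C6-C7 is 2.57 Å long (0.02), C9-N8 is 1.87 Å long (0.41).

How are the three changes spread over the path? We can mark a midpoint for each bond. In the calculation C6-N8 reaches half of its change at 39% of the stretch of the path in which the bonds change, and C6-C7 reaches half of its change at 44% of that stretch. For the amide bond, C9-N8 reaches half of its change at 60% of that stretch. On the sequence of the two breaking bonds, the blind forecast that C6-C7 would change before C9-N8 along the path has the numbers leaning in its favour: they put C6-C7 ahead, though not by enough on every measure for a firm call. On the shape of the path, the forecast that the path would run in two stages does not hold: along the path the bonds change in one stage.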